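What happens when this diazo ester meets this nitroalkene, and how high is the barrier for it?

Let us take it slowly and start with the groups on the reacting atoms, as drawn in `COC(=O)[CH:8]=[N+:5]=[N-:2].C[C:1]([N+](=O)[O-])=[CH2:7]>>COC(=O)[C@@H:8]1[N:5]=[N:2][C@:1](C)([N+](=O)[O-])[CH2:7]1`. In the diazo partner, C8 carries one hydrogen and a methyl ester group, and it is double-bonded to N5, the central nitrogen, which bears a formal positive charge. N5 is in turn double-bonded to N2, the terminal nitrogen, which bears a formal negative charge. So C8, N5 and N2 make a chain of three atoms, with the ester group on the carbon end. In the alkene partner, C1 carries a methyl group and a nitro group, and C7 is a plain methylene end joined to C1 by a double bond.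

Now trace those atoms into the product. The ends of the chain meet the ends of the double bond: the ester-bearing C8 bonds to the methylene C7, and the terminal N2 bonds to C1, the carbon with the methyl and nitro groups. The new bonds are C8-C7 and N2-C1. The drawn product is therefore a ring of five atoms, running C8, N5, N2, C1, C7 and back to C8. The ester group and the hydrogen stay on C8, the methyl and nitro groups stay on C1, and C7 is the methylene that links these two carbons. N5 and N2 carry no formal charge in the ring, and C8 and C1 are both stereocentres as drawn.

At the saddle point between these structures the ester carbonyl group is s-trans to the reacting C8-N5 double bond, and the reacting atoms form a ring of five atoms. How high is that saddle point?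

No structure was relaxed in a solvent: each number there rests on single points at the gas-phase geometries and is set against the gas phase; energies are electronic, at B3LYP-D3(BJ)/def2-SVP, the barrier counted from the complex of the two partners; 0.5 kcal/mol or less counts as about the same. The calculation gives this ring-forming step a barrier of 18.3 kcal/mol in the gas phase. Acetonitrile lowers the barrier by 0.8 kcal/mol in the conductor-like model and lowers it by 0.8 kcal/mol in SMD. Toluene lowers the barrier by 0.4 kcal/mol in the conductor-like model and lowers it by 0.1 kcal/mol in SMD: both count as about the same as in the gas phase. Between the two solvents in the conductor-like model the barrier differs by 0.4 kcal/mol, which counts as about the same. Charges are IAO charges. The labelled atoms are C8, N5 and N2 of the diazo partner and C1 and C7 of the alkene partner: at them C8-C7 and N2-C1 form, and C8-N5 and C7-C1 each drop to a single bond. The labelled atoms bear 0.33 e less charge, whatever its sign, at the transition state than at the reactant end of the path. Take 100 steps computed alike whose labelled atoms bear over 0.10 e less charge, signs aside, at the transition state: acetonitrile in the conductor-like model lowers the barrier in 31 of them, leaves it about the same in 36 and raises it in 33; this step is among the 31 with the lower barrier; in SMD acetonitrile lowers this step's barrier.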